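Step to work through, for later: `CC[C@@:9]1(c2ncco2)[CH2:1][C:7](=O)[O:8]1>>CC[C:9](c1ncco1)=[CH2:1].O=[C:7]=[O:8]`. C9 carries the ethyl group and an oxazole ring, joined through the ring carbon flanked by that ring's nitrogen and oxygen, and C9 is also bonded to O8 and C1. C1 is a methylene between C9 and C7. C7 is the carbonyl carbon and is also bonded to O8, so C9, C1, C7 and O8 make a four-membered ring. Across the arrow, C1-C7 and C9-O8 break, C1-C9 rises to a double bond, and O8-C7 rises to a double bond. Carbon dioxide leaves, and the alkene keeps the ethyl group and the oxazole ring on C9, with C1 as its methylene end. As drawn, from left to right, this step is a loss of carbon dioxide from a beta-lactone ([2+2] cycloreversion to an alkene).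

The saddle point and the minima on both sides were optimised at B3LYP-D3(BJ)/def2-SVP, and every other level here is a single point on those geometries. How high is the barrier at the geometry's own level? And how far does the number differ from level to level? Barriers are counted from the reactant at its lowest located minimum; unless something else is named they are given in electronic energy, in the gas phase, at B3LYP-D3(BJ)/def2-SVP. For this step, the calculation gives a barrier of 29.3 kcal/mol in electronic energy above the reactant at its lowest located minimum at B3LYP-D3(BJ)/def2-SVP in the gas phase. The step as a whole comes with a -12.2 kcal/mol reaction energy in electronic energy between the separate, relaxed molecules of the two sides at B3LYP-D3(BJ)/def2-SVP in the gas phase.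

Next, the first of the single points on those geometries. What is the barrier there? It comes to a barrier of 26.5 kcal/mol in electronic energy above the reactant at its lowest located minimum at B3LYP-D3(BJ)/def2-TZVP//B3LYP-D3(BJ)/def2-SVP in the gas phase. Going from B3LYP-D3(BJ)/def2-SVP to B3LYP-D3(BJ)/def2-TZVP//B3LYP-D3(BJ)/def2-SVP, in electronic energy in the gas phase, lowers the barrier, counted from the reactant at its lowest located minimum, by 2.8 kcal/mol. The two sides of the step are then linked by a -17.5 kcal/mol reaction energy in electronic energy between the separate, relaxed molecules of the two sides at B3LYP-D3(BJ)/def2-TZVP//B3LYP-D3(BJ)/def2-SVP in the gas phase.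

Now a pair of single points, one basis set after the other. What does the first of the pair give? On the same geometries it comes to a barrier of 38.6 kcal/mol in electronic energy above the reactant at its lowest located minimum at ωB97X-D/def2-SVP//B3LYP-D3(BJ)/def2-SVP in the gas phase. Going from B3LYP-D3(BJ)/def2-SVP to ωB97X-D/def2-SVP//B3LYP-D3(BJ)/def2-SVP, in electronic energy in the gas phase, raises the barrier, counted from the reactant at its lowest located minimum, by 9.3 kcal/mol. For the whole step there is a -7.5 kcal/mol reaction energy in electronic energy between the separate, relaxed molecules of the two sides at ωB97X-D/def2-SVP//B3LYP-D3(BJ)/def2-SVP in the gas phase.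

The second of the pair comes next. On those geometries it comes to a barrier of 36.1 kcal/mol in electronic energy above the reactant at its lowest located minimum at ωB97X-D/def2-TZVP//B3LYP-D3(BJ)/def2-SVP in the gas phase. Going from B3LYP-D3(BJ)/def2-SVP to ωB97X-D/def2-TZVP//B3LYP-D3(BJ)/def2-SVP, in electronic energy in the gas phase, raises the barrier, counted from the reactant at its lowest located minimum, by 6.7 kcal/mol. The step as a whole carries a -12.3 kcal/mol reaction energy in electronic energy between the separate, relaxed molecules of the two sides at ωB97X-D/def2-TZVP//B3LYP-D3(BJ)/def2-SVP in the gas phase.

Two single points remain. What is the barrier on the first of them? Those geometries carry a barrier of 32.6 kcal/mol in electronic energy above the reactant at its lowest located minimum at PBE0-D3(BJ)/def2-TZVP//B3LYP-D3(BJ)/def2-SVP in the gas phase. Going from B3LYP-D3(BJ)/def2-SVP to PBE0-D3(BJ)/def2-TZVP//B3LYP-D3(BJ)/def2-SVP, in electronic energy in the gas phase, raises the barrier, counted from the reactant at its lowest located minimum, by 3.3 kcal/mol. Between the two sides stands a -9.0 kcal/mol reaction energy in electronic energy between the separate, relaxed molecules of the two sides at PBE0-D3(BJ)/def2-TZVP//B3LYP-D3(BJ)/def2-SVP in the gas phase.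

And on the last of them? Those geometries now carry a barrier of 38.0 kcal/mol in electronic energy above the reactant at its lowest located minimum at M06-2X/def2-TZVP//B3LYP-D3(BJ)/def2-SVP in the gas phase. Going from B3LYP-D3(BJ)/def2-SVP to M06-2X/def2-TZVP//B3LYP-D3(BJ)/def2-SVP, in electronic energy in the gas phase, raises the barrier, counted from the reactant at its lowest located minimum, by 8.7 kcal/mol. The step as a whole comes with a -12.3 kcal/mol reaction energy in electronic energy between the separate, relaxed molecules of the two sides at M06-2X/def2-TZVP//B3LYP-D3(BJ)/def2-SVP in the gas phase.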